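Look at the reaction as drawn, and begin with the groups that sit on its reacting atoms: `CC(=O)OC[C:8](COC(C)=O)=[C:5]=O.C[C:9]#[CH:6]>>CC(=O)OC[C:8]1(COC(C)=O)[C:5](=O)[C:9](C)=[CH:6]1`. As drawn, from left to right, this step is a [2+2] cycloaddition of a ketene with an alkyne to a cyclobutenone.

What do you have on the left? In the ketene, C8 is doubly bonded to C5, and C5 is doubly bonded to an oxygen atom. C5 carries nothing else. C8 carries two identical substituents, each a methylene group that holds an acetate ester through its oxygen atom, and it bears no hydrogen atom. The ester groups carry no reacting labels, and their bonds are the same on both sides of the arrow.

And the partner? It is propyne. C9 and C6 share the triple bond, C9 carries a methyl group and C6 carries a hydrogen atom. The two ends of the alkyne differ, so you have to read from the labels which end goes where.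

Which bonds change? Two bonds form. C8-C6 joins the ketene carbon bearing the two substituents to the alkyne carbon bearing hydrogen. C5-C9 joins the ketene carbon bearing oxygen to the alkyne carbon bearing methyl. C8-C5 drops to a single bond, and the triple bond C9-C6 becomes a double bond.

What is new in the product? It has a four-membered ring of C8, C5, C9 and C6. C5 is now a ring ketone carbon, and C8 is a quaternary carbon that holds both ester-bearing substituents.

Both barriers are electronic energies in the gas phase, counted from the separated molecules, on geometries from B3LYP-D3(BJ)/def2-SVP. This step's barrier reads 29.6 kcal/mol at M06-2X/def2-TZVP and 27.7 kcal/mol at ωB97M-V/def2-TZVP, a move by -1.9 kcal/mol. Of its class 33 steps are computed alike: for them that move has a median of -0.8 kcal/mol, and eight of ten lie between -1.4 kcal/mol and +0.3 kcal/mol: this step lies under the lower end of that span. In eight of ten or more of these steps the class's median, added to the barrier at M06-2X/def2-TZVP, gave the barrier at ωB97M-V/def2-TZVP to within 1.1 kcal/mol: on a next step of the class computed alike allow for that much. On this step itself 29.6 kcal/mol with the median added gives 28.8 kcal/mol, 1.1 kcal/mol from the 27.7 kcal/mol at ωB97M-V/def2-TZVP: within that allowance; the allowance is the longer of the span's two sides, so a step beyond the span's nearer end can still lie within the allowance; taken as it is, the barrier at M06-2X/def2-TZVP misses that at ωB97M-V/def2-TZVP by 1.9 kcal/mol; this step is one of the 33 steps counted.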